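`CNC(=O)[C:1](/[CH:2]=[CH:3]\[CH:6]=[CH2:8])=[CH2:4]`

Notes to self, reading the drawing before anything else. The one substituent on the reacting carbons is the methylamide group: its carbonyl carbon is bonded to C1, and its nitrogen carries one hydrogen and one methyl group. C1 has no hydrogen of its own, and its other two neighbours are C2 and C4, a methylene end. C2, C3 and C6 each carry one hydrogen, and C8 is the other methylene end. The reactant, `CNC(=O)[C:1](/[CH:2]=[CH:3]\[CH:6]=[CH2:8])=[CH2:4]`, is an open chain of six carbons, running C4, C1, C2, C3, C6, C8, with three double bonds alternating with two single bonds from end to end. The central double bond is drawn cis, with C1 and C6 on the same side of it. The amide stands next to one terminus of the chain, on the atom bonded to C4, and four bonds away from the other terminus, C8.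

Now the change. The two methylene ends join: C8-C4 forms, and this is the one new bond in the drawing. Nothing breaks outright. In the same step C1-C4 drops to a single bond, C3-C2 drops to a single bond, and C8-C6 drops to a single bond. C2-C1 rises to a double bond, and C6-C3 rises to a double bond.

The product, `CNC(=O)[C:1]1=[CH:2][CH:3]=[CH:6][CH2:8][CH2:4]1`, is a six-membered carbocycle with two conjugated double bonds and two adjacent methylene groups. Its ring runs C1, C2, C3, C6, C8, C4 and back to C1. The methylamide group stays on C1, now a ring atom that still has no hydrogen. C2, C3 and C6 keep one hydrogen each. The amide group itself has the same connections on both sides of the arrow.

As drawn, this reaction is a 6 pi electrocyclic ring closure; a card of that class is counted over 39 such reactions that we have computed ourselves, each with a path that joins its two ends; all of them start from a 2-substituted hexatriene. The level is ωB97M-V/def2-TZVP//B3LYP-D3(BJ)/def2-SVP in the gas phase, the energies are electronic, and a barrier counts from the minimum at the reactant end of the path. On the card the middle eight tenths of the barriers run from 21.2 kcal/mol to 24.1 kcal/mol, around a median of 22.8 kcal/mol. With each member left out in turn, the median of the others misses its barrier by 1.0 kcal/mol on the mean and comes within two kcal/mol for 90% of them. Made without this reaction, the estimate is 22.9 kcal/mol. The barrier from the calculation itself is 22.8 kcal/mol. Against the card's middle eight tenths this barrier lies inside the span. The estimate came out 0.1 kcal/mol too high, a miss smaller than the card's mean error of 1.0 kcal/mol. At the saddle point, C8-C4: between 2.27 Å and 2.29 Å in eight of ten of the card's reactions, 2.28 Å by the card's estimate, 2.29 Å in the calculation. Judged by how far the bond changes have come, the transition state is early.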